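What exactly is "the barrier" of this step, when one saddle point can be quoted as several different numbers?

Let us begin with the drawing: `[N-:9]=[N+:2]=[O:5].C/[CH:4]=[CH:1]/C1OCCO1>>C[C@H:4]1[O:5][N:2]=[N:9][C@@H:1]1C1OCCO1`. In the alkene, C4 carries a methyl group and C1 carries a dioxolane ring, attached through the ring carbon that stands between the two ring oxygens. The other molecule is a linear chain with O5 at one end, N9 at the other and N2 in the middle. Two bonds form, O5-C4 and N9-C1. The C4-C1 and N2-O5 double bonds drop to single bonds, and a ring of five atoms closes.

The step drawn here, read from left to right, is a 1,3-dipolar cycloaddition of nitrous oxide to an alkene.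

Before any number, let us see what could be guessed from the structures alone. The forecaster judged nitrous oxide a very poor dipole, and it expected a large bending on the way to the ring. The forecaster thought that alkyl substitution should help slightly, and it thought the dioxolane group would roughly cancel that help. The forecaster expected one of the hardest of common cycloadditions. The forecaster also expected a step that runs downhill, and it reasoned that the weak nitrogen-oxygen single bond in the ring would limit the gain.

Now we need to agree on what we are counting: unless something else is named, an energy here is an electronic energy at ωB97M-V/def2-TZVP on geometries from B3LYP-D3(BJ)/def2-SVP in the gas phase and a barrier is counted from the separated molecules. On that count the calculation gives a barrier of 27.4 kcal/mol in electronic energy above the separated molecules at ωB97M-V/def2-TZVP//B3LYP-D3(BJ)/def2-SVP in the gas phase. The blind forecast of 33.0 kcal/mol for the barrier in electronic energy above the separated molecules at ωB97M-V/def2-TZVP//B3LYP-D3(BJ)/def2-SVP in the gas phase was 5.6 kcal/mol too high.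

Next comes the starting point. The separated molecules are one possible zero, and the complex that the two partners form at the reactant end of the path is another. Taking that complex as the zero yields a barrier of 30.6 kcal/mol in electronic energy above the complex of the two partners at ωB97M-V/def2-TZVP//B3LYP-D3(BJ)/def2-SVP in the gas phase. The distance between the two zeros can also be read at the level that supplied the geometries. Counted from the complex of the two partners the barrier in electronic energy at B3LYP-D3(BJ)/def2-SVP in the gas phase is 4.6 kcal/mol higher than counted from the separated molecules. One caution: in a basis of this size each partner borrows the other's basis functions once the two are close, which lowers the complex and the transition state by a few kcal/mol against the separated molecules (basis-set superposition).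

Now let us keep the geometries and change only the method that supplies the energy.

On the geometries optimised at B3LYP-D3(BJ)/def2-SVP, the saddle point's and those of the minima on both sides, the barrier in electronic energy above the separated molecules in the gas phase comes to 22.2 kcal/mol at B3LYP-D3(BJ)/def2-SVP, 20.6 kcal/mol at B3LYP-D3(BJ)/6-31G(d), 22.8 kcal/mol at PBE0-D3(BJ)/def2-SVP, 27.3 kcal/mol at ωB97X-D/6-311+G(d,p) and 27.4 kcal/mol at ωB97M-V/def2-TZVP. Let us take the changes one at a time. Going from B3LYP-D3(BJ)/def2-SVP to B3LYP-D3(BJ)/6-31G(d)//B3LYP-D3(BJ)/def2-SVP, in electronic energy in the gas phase, lowers the barrier, counted from the separated molecules, by 1.6 kcal/mol. Going from B3LYP-D3(BJ)/def2-SVP to PBE0-D3(BJ)/def2-SVP//B3LYP-D3(BJ)/def2-SVP, in electronic energy in the gas phase, moves the barrier, counted from the separated molecules, by 0.6 kcal/mol: the two values count as about the same. Going from B3LYP-D3(BJ)/def2-SVP to ωB97X-D/6-311+G(d,p)//B3LYP-D3(BJ)/def2-SVP, in electronic energy in the gas phase, raises the barrier, counted from the separated molecules, by 5.1 kcal/mol.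

That leaves the place where the step leads, the ring itself. The calculation reports a -15.0 kcal/mol reaction energy in electronic energy between the separate, relaxed molecules of the two sides at ωB97M-V/def2-TZVP//B3LYP-D3(BJ)/def2-SVP in the gas phase. The blind forecast of -14.0 kcal/mol for the reaction energy in electronic energy between the separate, relaxed molecules of the two sides at ωB97M-V/def2-TZVP//B3LYP-D3(BJ)/def2-SVP in the gas phase was 1.0 kcal/mol too high, which counts as a hit. The path itself carries a -11.9 kcal/mol reaction energy in electronic energy between the minima at the two ends of the path at ωB97M-V/def2-TZVP//B3LYP-D3(BJ)/def2-SVP in the gas phase. The geometry level shows a -6.2 kcal/mol reaction energy in electronic energy between the minima at the two ends of the path at B3LYP-D3(BJ)/def2-SVP in the gas phase.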